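Looking at the two drawn structures, the forecaster thought at once of a three-atom unit adding across a carbon-carbon double bond to close a ring. Let us retrace that on the board before we look at any number.

The reaction is `[CH:1]#[N+:8][NH-:2].CNC(=O)[CH:9]=[CH2:4]>>CNC(=O)[C@@H:9]1[NH:2][N:8]=[CH:1][CH2:4]1`. To fix names, partner A is `[CH:1]#[N+:8][NH-:2]`, which bears C1, N2 and N8, and partner B is `[CH2:4]=[CH:9]C(=O)NC`, which bears C4 and C9. In partner A the three atoms stand in a row, C1, then N8, then N2, with a formal positive charge on N8 and a formal negative charge on N2. In partner B the double bond joins C4, a methylene end, to C9, the carbon that bears the amide group. In the product C1-C4 is a new bond and N2-C9 is a new bond, and the product ring as drawn has five members.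

Now the forecaster's line of thought. The forecaster reasoned that the amide group would conjugate with the double bond of the alkene and bring its empty orbital down. It reasoned that the three-atom unit, having no stabilising substituent, should be unusually reactive. From these two thoughts it expected the climb out of the complex of the two molecules to be an easy one, and it guessed a value for it.

On the geometry, the forecaster argued that the carbon end of the three-atom unit would carry the larger share of the highest occupied orbital. It thought that this carbon would seek the alkene carbon with the larger coefficient in the empty orbital, the one remote from the amide group. The forecaster therefore expected the carbon-carbon contact to be the tighter of the two at the saddle point. The nitrogen-carbon contact, next to the amide group, was expected to be electronically less helped and to stay longer. The forecaster judged that both distances would still stand well beyond those of finished single bonds, and that the alkene carbons would need hardly any pyramidalisation. Its guess for the position of the saddle point was accordingly early.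

So much for reasoning from the drawing. We turn to the optimised structures, and we begin with geometry. At the saddle point the reacting atoms form a ring of five atoms, with the amide carbonyl group s-trans to the reacting double bond of the alkene, and the path runs in one stage.

We take the carbon-carbon contact to start with. The optimised saddle point has C1-C4 measuring 2.31 Å at the transition state. The forecast of 2.15 Å for C1-C4 came out 0.16 Å too short. For scale, the same pair of atoms ends up with C1-C4 measuring 1.51 Å at the product end of the path.

Then the nitrogen-carbon contact. Here we find N2-C9 measuring 2.47 Å at the transition state. On this distance, the forecast of 2.55 Å for N2-C9 came out 0.08 Å too long, which counts as a hit. In the ring that results, the calculation has N2-C9 measuring 1.48 Å at the product end of the path.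

How far has the bonding itself moved? A word on definitions: by bond order is meant the Wiberg bond order in the IAO basis, by charge the IAO charge, at B3LYP-D3(BJ)/def2-SVP. With that settled, C1-C4 has made 26% of its change in bond order at the transition state, and N2-C9 has made 20% of its change in bond order. We can write below them that on average the two forming bonds stand at 23% of their change in bond order. As to where the saddle point lies on the path, the blind forecast that the transition state would be early holds: the saddle point is early.

What is left on the board is the energy. We set the convention down once: the level is ωB97M-V/def2-TZVP//B3LYP-D3(BJ)/def2-SVP in the gas phase and the energies are given in electronic energy, unless something else is named; a barrier is counted from the complex of the two partners. From one end of the path to the other we get a -66.3 kcal/mol reaction energy in electronic energy between the minima at the two ends of the path at ωB97M-V/def2-TZVP//B3LYP-D3(BJ)/def2-SVP in the gas phase. The climb to the saddle point comes out as a barrier of 10.0 kcal/mol in electronic energy above the complex of the two partners at ωB97M-V/def2-TZVP//B3LYP-D3(BJ)/def2-SVP in the gas phase. The blind forecast of 11.0 kcal/mol for the barrier in electronic energy above the complex of the two partners at ωB97M-V/def2-TZVP//B3LYP-D3(BJ)/def2-SVP in the gas phase came out 1.0 kcal/mol too high, which counts as a hit.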